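`C[CH3:9].[H]/[N:4]=[N+:8](/C(=C)C)[C-:3]=C`

C9-C3, N4-H9 and C9-H9 are the bonds to be made and broken in `C[CH3:9].[H]/[N:4]=[N+:8](/C(=C)C)[C-:3]=C>>C=C(C)[N:8]([C:3](=C)[CH2:9]C)[NH2:4]`. The steps of one class all share one pattern of changing bonds between the same elements; in this step a carbon-carbon bond forms, a hydrogen-nitrogen bond forms, a carbon-hydrogen bond breaks and a nitrogen-nitrogen double bond becomes a single bond; the members are steps that start from two molecules, taken from a public data set and computed anew. For the class it counts which bonds change and which of them share an atom, nothing else in the molecules; no member has more than 9 non-hydrogen atoms.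

One molecule is ethane, `C[CH3:9]`. C9 is one of its two carbons and bears a methyl group, two further hydrogens and H9. The other molecule, `[H]/[N:4]=[N+:8](\[C-:3]=C)C(=C)C`, is an open chain with two formal charges on neighbouring atoms: N8 is drawn with a plus charge and C3 with a minus charge. N8 also bears an isopropenyl group and is double-bonded to N4, which has one hydrogen. C3 is double-bonded to a methylene end. In this step C9-H9 breaks, H9 is taken up by N4 in a new N4-H9 bond, and C9 attaches to C3 in a new C9-C3 bond. N8-N4 drops to a single bond. In the product, `C=C(C)[N:8]([NH2:4])[C:3](=C)[CH2:9]C`, C3 bears an ethyl group, N4 is an amino nitrogen with two hydrogens, and N8 and C3 carry no formal charge.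

Both barriers are electronic energies in the gas phase, counted from the separated molecules, on geometries from B3LYP-D3(BJ)/def2-SVP. This step's barrier reads 24.7 kcal/mol at B3LYP-D3(BJ)/def2-SVP and 26.9 kcal/mol at ωB97M-V/def2-TZVP, a move by +2.2 kcal/mol. That move has a median of +2.3 kcal/mol in its class (44 steps computed alike) and runs from +0.8 kcal/mol to +4.4 kcal/mol in eight of ten: this step lies inside that span. An estimate for a next step of the class computed alike: its barrier at B3LYP-D3(BJ)/def2-SVP and the class's median on top, 2.1 kcal/mol either way, for the barrier at ωB97M-V/def2-TZVP; eight of ten or more of the counted steps bear that out. Left as it stands, this step's 24.7 kcal/mol at B3LYP-D3(BJ)/def2-SVP lies 2.2 kcal/mol from its barrier at ωB97M-V/def2-TZVP; once the median is added the distance is 0.1 kcal/mol (the sum: 27.0 kcal/mol): within the allowance. This step is one of the 44 steps counted.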